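Two bonds have to be made in `COC(=O)[CH:5]=[N+:2]=[N-:4].C/[CH:1]=[N:6]/C>>COC(=O)[C@H:5]1[N:2]=[N:4][N:6](C)[C@H:1]1C`: C5-C1 and N4-N6. No pair of atoms bonded in the reactants comes apart. C5-N2 drops to a single bond, and C1-N6 drops to a single bond. The step drawn here, read from left to right, is a 1,3-dipolar cycloaddition of a diazo compound to an imine.

What does the first molecule bring? The diazo compound `COC(=O)[CH:5]=[N+:2]=[N-:4]` brings the chain of C5, N2 and N4. C5 carries one hydrogen and the ester group, whose carbonyl carbon is bonded directly to C5 and whose second oxygen carries a methyl group. C5 is double-bonded to N2, which bears the formal positive charge. N2 is double-bonded to N4, which bears the formal negative charge and carries no further group.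

What does the second molecule bring? The imine `C/[CH:1]=[N:6]/C` brings C1 and N6, joined by a double bond. C1 carries one hydrogen and a methyl group, N6 carries a methyl group, and neither atom bears a formal charge.

Which end meets which? The carbon end of the chain, C5, is the atom that bonds to the carbon of the imine, C1. The terminal nitrogen of the chain, N4, is the atom that bonds to the nitrogen of the imine, N6. At the saddle point the reacting atoms C5, N2, N4, N6 and C1 form a ring of five atoms.

What is new in the product? In `COC(=O)[C@H:5]1[N:2]=[N:4][N:6](C)[C@H:1]1C` a ring closes through C5, N2, N4, N6 and C1. C5 now bears its hydrogen, the ester group, N2 and C1. C1 bears its hydrogen, its methyl group, C5 and N6, and N6 bears its methyl group, C1 and N4. N2 and N4 stand joined by a double bond, both formal charges are gone, and C5 and C1 are drawn as stereocentres.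

Both barriers count from the separated molecules, at B3LYP-D3(BJ)/def2-SVP, with geometries and harmonic frequencies of that level, as ideal gases at 298.15 K and 1 atm each; in this class two molecules meet at the saddle point. The Gibbs free energy of activation is the electronic barrier plus the changes in zero-point energy and thermal enthalpy, plus the entropy term, which is minus the temperature times the change in entropy. This reaction's barrier: 20.7 kcal/mol in electronic energy, 35.4 kcal/mol in free energy; the correction is +14.7 kcal/mol. The entropy term alone comes to +13.8 kcal/mol: at the saddle point two molecules move as one unit, and free motion has turned into vibration. 54 reactions counted for the class: a median correction of +14.7 kcal/mol, four in five between +13.8 kcal/mol and +15.8 kcal/mol; here it lies inside that range. A margin of 1.1 kcal/mol around the electronic barrier plus 14.7 kcal/mol took in at least four in five of these reactions: keep it for a further reaction. 20.7 kcal/mol plus 14.7 kcal/mol makes 35.4 kcal/mol; computed: 35.4 kcal/mol; the gap, 0.0 kcal/mol, lies inside the margin.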